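`c1ccc([N+:5](=[CH2:6])[O-:2])cc1.O=C1OC[CH:3]=[CH:9]1>>O=C1OC[C@H:3]2[O:2][N:5](c3ccccc3)[CH2:6][C@@H:9]12`

`CC[N+:5](=[CH2:6])[O-:2].O=C1OC[CH:3]=[CH:9]1>>CC[N:5]1[CH2:6][C@@H:9]2C(=O)OC[C@@H:3]2[O:2]1`

The two reactions shown share their class: either one, taken from left to right as drawn, is a 1,3-dipolar cycloaddition of a nitrone to an alkene.

Both reactions start from one alkene partner, a five-membered lactone whose ring double bond joins C3 and C9. In that ring, C9 carries the carbonyl carbon of the ester group, and C3 carries the methylene carbon bound to the ring oxygen. Beside it on each left-hand side stands a nitrone: O2 is bound to N5, and N5 is double-bonded to the methylene carbon C6, with a formal positive charge on N5 and a formal negative charge on O2. Each right-hand side is one neutral molecule. Two bonds form, C6-C9 and O2-C3. C6-N5 drops to a single bond, and C9-C3 drops to a single bond. No single bond of the left-hand side is gone, and the formal charges on N5 and O2 have disappeared. The atoms C3, O2, N5, C6 and C9 now make up a new five-membered ring, which shares C3-C9 with the lactone ring. The one group that is changed stands on N5: the phenyl member has a phenyl ring there, the ethyl member an ethyl group. On the left-hand side, that group sits directly on an atom of the double bond C6-N5. On the right-hand side, it sits on the ring atom N5, next to O2 and C6, the two atoms that carry the new bonds to C3 and C9.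

Right-hand side less left-hand side, taken between the separate, relaxed molecules of the two sides: that is either member's reaction energy; in the solvent model no structure is relaxed again: reactants and products stand as optimised in the gas phase; lower means more negative or less positive, and a lower member is named only where the two differ by more than 1.0 kcal/mol; only the medium changes; the reaction energies stay electronic and at B3LYP-D3(BJ)/def2-SVP. The phenyl member has a reaction energy of -35.2 kcal/mol in the gas phase, the ethyl member one of -31.4 kcal/mol; the two differ by 3.8 kcal/mol, with the phenyl member the lower. The phenyl member's reaction energy in a conductor-like polarizable continuum model of toluene amounts to -33.3 kcal/mol, the ethyl member's to -28.6 kcal/mol; the phenyl member's reaction energy is the lower of the two, by 4.7 kcal/mol. On paper, the ethyl member's reaction forwards and the phenyl member's backwards add up to an exchange, whose energy is the ethyl member's reaction energy less the phenyl member's. The step from the gas phase to the conductor-like model of toluene changes the reaction energy of the phenyl member by +1.9 kcal/mol and that of the ethyl member by +2.8 kcal/mol; that takes the difference from +3.8 kcal/mol to +4.7 kcal/mol: a change of 0.9 kcal/mol. For this class the count runs over 286 pairs, which draw on 353 reactions: a pair's difference changes by a median of 0.4 kcal/mol, against 2.1 kcal/mol for a reaction energy alone, both as sizes; in eight pairs out of ten the change is 0.7 kcal/mol or less; of 195 pairs with a lower member in the gas phase, that member is still the lower in the conductor-like model of toluene in 176, the other one in none, and the call is too close in 19; this pair was itself counted. If the pair is a new one of this class, no correction is applied: the difference in the gas phase is taken over in the conductor-like model of toluene, and eight times out of ten that misses by 0.7 kcal/mol or less; the lower member stays the lower in 176 of 195 pairs that can be ranked; the 0.4 kcal/mol of a difference compares with 2.1 kcal/mol for a reaction energy on its own: at least double; the accuracy of the continuum model is not what these counts test. The rule, applied to this pair, misses by 0.9 kcal/mol, outside the 0.7 kcal/mol allowed; the phenyl member stays the lower member, in the gas phase and in the conductor-like model of toluene.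

How often such an estimate holds was counted on some computed cases of the class; for further cases it may hold less often.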